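The forecaster could see two drawn structures, the list of bonds that change, and the method that was going to be used. It could see no energy, no distance and no geometry of the saddle point. The starting material is `[H]/N=[CH:9]\[C:2](=C)/[C:5](N)=[N:7]/N` and the product is `[H]/N=[CH:9]\[N:7](N)[C:5](N)=[C:2]=C`.

Read off the drawings, the step is a shift of one carbon. C9 is the carbon of the imine group, and in the reactant it hangs on C2, which also carries a methylene end. C2 is joined to C5, C5 bears an amino group and is doubly bonded to N7, and N7 carries an amino group of its own. In the product C9 sits on N7. So C2-C9 breaks and C9-N7 forms. C5-C2 rises to a double bond and C5-N7 drops to a single bond, which leaves C2 as the middle carbon of an allene. The four atoms C9, C2, C5 and N7 make up the ring of the transition state.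

The forecaster reasoned that the lone pair on N7 could reach for the imine carbon C9 as it moves. It thought that this would give the shift some character of an internal attack by nitrogen, and that the barrier should be eased by it. The forecaster argued that the two amino groups would feed electron density toward the new bond. Against that, it expected a price for squeezing the change into a ring of four atoms. It also expected the product to lie above the reactant, since a conjugated chain would be traded for an allene. From an energy-consuming step through a tight ring the forecaster inferred that the transition state would come late. It therefore expected the new bond to nitrogen to be fairly tight and the old bond between the carbons to be well stretched.

Now to what the calculation gives, starting with the geometry of the saddle point. For the new bond, the calculation puts C9-N7 at 1.56 Å at the transition state, set against C9-N7 at 1.39 Å at the product end of the path. On this distance: the blind forecast of 1.90 Å for C9-N7 at the transition state is 0.34 Å longer than the calculated value. For the bond that is given up, the calculation has C2-C9 at 1.50 Å at the reactant end of the path and C2-C9 at 1.91 Å at the transition state. On this distance: the forecast of 2.10 Å for C2-C9 is 0.19 Å longer than the calculated value.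

Distances are one way to look at the saddle point, and bond orders are another. A word on terms: by bond order is meant the Wiberg bond order in the IAO basis, by charge the IAO charge, at B3LYP-D3(BJ)/def2-SVP. The calculation finds a C9-N7 bond order of 0.77 at the transition state and a C2-C9 bond order of 0.54. Expressed as progress, C9-N7 has made 68% of its change in bond order, and C2-C9 has made 48% of its change in bond order. Averaged over the pair, the two forming and breaking bonds have made 58% of their change in bond order on average. On where the saddle point lies along the way: the blind forecast that the transition state would be late does not hold: the transition state is central.

The two bonds that only change their order are also part of the ring. There the calculation gives a C5-C2 bond order of 1.17 at the transition state and a C5-N7 bond order of 1.35. The motion across the top belongs to a single imaginary frequency of 383i cm-1.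

What remains is the height of the climb. The convention comes with it: unless something else is named, an energy here is an electronic energy at ωB97M-V/def2-TZVP on geometries from B3LYP-D3(BJ)/def2-SVP in the gas phase, and a barrier is counted from the minimum at the reactant end of the path. The calculation gives a reaction energy in electronic energy between the minima at the two ends of the path at ωB97M-V/def2-TZVP//B3LYP-D3(BJ)/def2-SVP in the gas phase that comes to 25.7 kcal/mol. For the climb itself it gives a barrier of 60.5 kcal/mol in electronic energy above the minimum at the reactant end of the path at ωB97M-V/def2-TZVP//B3LYP-D3(BJ)/def2-SVP in the gas phase. On this height: the blind forecast of 38.0 kcal/mol for the barrier in electronic energy above the minimum at the reactant end of the path at ωB97M-V/def2-TZVP//B3LYP-D3(BJ)/def2-SVP in the gas phase lies 22.5 kcal/mol under the calculated value.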